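What sits on the reacting atoms? Read it off the drawing: `O=[C:1]1[CH2:7][C@@H:8](C2CC2)[O:5]1>>O=[C:1]=[CH2:7].C1CC1[CH:8]=[O:5]`. As drawn, from left to right, this step is a [2+2] cycloreversion of a beta-lactone to a ketene and a carbonyl compound. Start at C1: it is the carbonyl carbon of the lactone `O=[C:1]1[CH2:7][C@@H:8](C2CC2)[O:5]1`, bonded to the ring oxygen O5 and to C7. C7 is a methylene carbon with two hydrogens. C8 is the stereocentre, and it carries one hydrogen and the cyclopropyl group. C1, C7, C8 and O5 make up a four-membered ring. Which bonds change? C7-C8 breaks, and O5-C1 breaks. And what becomes of the two fragments? C7-C1 rises to a double bond, which gives the ketene `C=C=O`. C8-O5 rises to a double bond, which gives the aldehyde `[O:5]=[CH:8]C1CC1`, with C8 as its carbonyl carbon. The level is B3LYP-D3(BJ)/def2-SVP throughout, and the kind of energy is electronic; every barrier is taken from the reactant at its lowest located minimum; no structure was relaxed in a solvent model: each such model acts on the gas-phase geometries as they are. This step's barrier is 52.7 kcal/mol in a conductor-like polarizable continuum model of acetonitrile and 53.2 kcal/mol in the SMD (solvation model based on density) continuum model of acetonitrile, and the shift is +0.5 kcal/mol. In the class as counted, 167 steps, the median of the shifts is +0.5 kcal/mol, and +0.3 kcal/mol to +0.8 kcal/mol is the span of eight in ten; this step is one of the counted; it lies within that span. For a further step that belongs to this class, the barrier in the conductor-like model of acetonitrile plus 0.5 kcal/mol serves as the estimate of the one in the SMD model of acetonitrile, plus or minus 0.3 kcal/mol, the span's greatest distance from the median; the margin takes up the spread of the shift: how near a continuum model comes to a real solvent is another matter; with 0.3 kcal/mol of margin on 0.5 kcal/mol, eight cases of ten share the sign of the shift, while its size runs from +0.3 kcal/mol to +0.8 kcal/mol. For the step at hand, 52.7 kcal/mol plus 0.5 kcal/mol gives 53.2 kcal/mol, the very value computed in the SMD model of acetonitrile, to the tenth; without the 0.5 kcal/mol of the rule the gap is 0.5 kcal/mol.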